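I start at the reactant end, with the two molecules as drawn and every labelled atom in its place. I write the whole step down: `O=S(=O)(c1ccccc1)[N:2]=[N+:1]=[N-:3].N#CC[CH:5]=[CH2:4]>>N#CC[C@@H:5]1[N:3]=[N:1][N:2](S(=O)(=O)c2ccccc2)[CH2:4]1`.

As drawn, from left to right, this step is a 1,3-dipolar cycloaddition of an azide to an alkene.

Now I read the labels, one atom at a time. N2 carries the phenylsulfonyl group, and it keeps that group on both sides of the arrow. N1 is the central nitrogen of the chain, bonded to N2 and N3. N3 is the terminal nitrogen. In the reactant N1 bears the plus charge and N3 the minus charge. The product drawing has neither charge.

On the alkene, C4 is the methylene end. C5 carries a methylene group, and that group carries the cyano group. The cyano group stays as drawn.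

Two bonds form: N2-C4 and N3-C5. I check the ring that this closes. It runs N2, N1, N3, C5, C4, and back to N2, so the product holds a five-membered ring. N1 gains no bond to carbon and stays between the other two nitrogens. N2-N1 drops to a single bond. C4-C5 drops to a single bond as well.

That settles the drawing. I fix the terms for the calculation now. The level is B3LYP-D3(BJ)/def2-SVP in the gas phase and the energies are given in electronic energy, unless something else is named; a barrier is counted from the complex of the two partners. The charges are IAO charges and the bond orders are of Wiberg's kind, in the IAO basis. The path has a single stage.

Where does the transition state lie? The transition state comes at 44% of the stretch of the path in which the bonds change.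

I look at that point through the two pairs of atoms, N2 with C4 and N3 with C5. At 44% of the stretch of the path in which the bonds change the electronic energy at B3LYP-D3(BJ)/def2-SVP in the gas phase is 20.7 kcal/mol above the complex of the two partners, with N2-C4 at 2.13 Å (bond order 0.33), N3-C5 at 2.17 Å (0.35).

How high is the barrier? The climb comes out as a 20.7 kcal/mol barrier in electronic energy above the complex of the two partners at B3LYP-D3(BJ)/def2-SVP in the gas phase. Beside it stands a 25.0 kcal/mol barrier in electronic energy above the complex of the two partners at ωB97M-V/def2-TZVP//B3LYP-D3(BJ)/def2-SVP in the gas phase.

How far have the bond changes come at the transition state? Judged by how far the bond changes have come at the transition state, 34% on average (under 40% early, over 60% late), the transition state is early; the per cent of the stretch says where it lies on the way, which is another measure.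

I move to the product side of the saddle point and stay with the same atoms, N2 with C4 and N3 with C5. At 73% of the stretch of the path in which the bonds change the electronic energy at B3LYP-D3(BJ)/def2-SVP in the gas phase is 10.6 kcal/mol above the complex of the two partners, with N2-C4 at 1.85 Å (bond order 0.68), N3-C5 at 1.83 Å (0.72). At 73% of that stretch the path is not yet at its end: the energy there lies 30.5 kcal/mol above the minimum at the product end of the path. The calculation gives a -19.9 kcal/mol reaction energy in electronic energy between the minima at the two ends of the path at B3LYP-D3(BJ)/def2-SVP in the gas phase.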